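In `[CH2:2]=[N+:7]=[N-:8].CC(=O)[C:6](C)=[CH2:1]>>CC(=O)[C@@:6]1(C)[CH2:2][N:7]=[N:8][CH2:1]1`, C6 carries a methyl group and an acetyl group, C1 is an unsubstituted methylene end, and C2 is the methylene end of the diazo unit, joined to N7 and through it to N8. The diazo partner `[CH2:2]=[N+:7]=[N-:8]` is a chain of three heavy atoms, C2, N7 and N8, with a formal positive charge on N7 and a formal negative charge on N8. The other partner `[CH2:1]=[C:6](C)C(C)=O` has its carbon-carbon double bond between C6 and C1. The carbonyl carbon of the acetyl group is attached directly to C6, so the double bond and the carbonyl group are conjugated. C6 bears no hydrogen, and C1 bears two.

The product `CC(=O)[C:6]1(C)[CH2:2][N:7]=[N:8][CH2:1]1` shows which end of the chain meets which carbon. C2 is bonded to C6, the carbon with the methyl and acetyl groups, and N8 is bonded to C1, the methylene end. C2-C6 forms and N8-C1 forms in the same step. C2-N7 drops to a single bond, and C6-C1 drops to a single bond. N7-N8 is drawn as a double bond on both sides of the arrow, and the formal charges on N7 and N8 are absent from the product. The drawn product has a ring of five atoms, running from C6 through C2, N7, N8 and C1 back to C6. C6 is now a ring carbon with four carbon neighbours, and the acetyl group stands on it with its carbonyl group unchanged.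

The saddle point between the two sides has the reacting atoms in a ring of five atoms, and the carbonyl group of the acetyl is s-trans to the reacting C6-C1 double bond. How high does this saddle point stand? Each number in a solvent rests on single points at the gas-phase geometries, in electronic energy at B3LYP-D3(BJ)/def2-SVP, and is set against the gas phase; the barrier is counted from the complex of the two partners; up to 0.5 kcal/mol counts as about the same. The calculation gives the cycloaddition a barrier of 16.4 kcal/mol in the gas phase. In the conductor-like model acetonitrile lowers the barrier by 0.9 kcal/mol and toluene lowers it by 0.5 kcal/mol: the second counts as about the same as in the gas phase. In SMD acetonitrile lowers the barrier by 1.5 kcal/mol and toluene lowers it by 0.7 kcal/mol. For acetonitrile SMD leaves the barrier 0.6 kcal/mol below the conductor-like model's, the larger of the two gaps between the models. By charge is meant the IAO charge. The labelled atoms are C1 and C6 of the alkene unit and C2, N7 and N8 of the diazo unit: C2-C6 forms, N8-C1 forms, C2-N7 drops to a single bond, C6-C1 drops to a single bond, and N7-N8 is drawn double on both sides. The labelled atoms bear 0.28 e less charge, whatever its sign, at the transition state than at the reactant end of the path. In every 100 steps computed alike whose labelled atoms bear over 0.10 e less charge, signs aside, at the transition state, acetonitrile in the conductor-like model lowers the barrier in 31, raises it in 34 and leaves it about the same in 35: this step belongs to the 31 with the lower barrier; in SMD acetonitrile lowers this step's barrier.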